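Which bonds have to be made and broken in `CC(=O)[C@H:7]1[C:6](=O)[O:4][C:9]1=C(C)C>>CC(=O)[CH:7]=[C:6]=O.CC(C)=[C:9]=[O:4]`? As drawn, from left to right, this step is a [2+2] cycloreversion of a 4-alkylidene beta-lactone to two ketenes. C7-C9 and C6-O4 break, and these two bonds lie on opposite edges of the ring. What is the starting molecule? It is `CC(=O)[C@H:7]1[C:6](=O)[O:4][C:9]1=C(C)C`, with a four-membered ring of three carbons and one oxygen. Go round that ring once: C7 is bonded to C6, C6 to O4, O4 to C9, and C9 back to C7. C6 is the carbonyl carbon of the lactone. C9 carries an exocyclic double bond to a carbon bearing two methyl groups. C7 carries an acetyl group and one hydrogen, and it is the one stereocentre of the drawing.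

What stands on the right? One product is `CC(=O)[CH:7]=[C:6]=O`, acetylketene, which holds C7 and C6. In it, C7-C6 rises to a double bond, and C6 becomes the central carbon of the ketene unit, between C7 and its carbonyl oxygen. The other product is `CC(C)=[C:9]=[O:4]`, dimethylketene, which holds C9 and O4. In it, O4-C9 rises to a double bond, and the former ring oxygen O4 becomes the ketene oxygen. Neither ketene has a stereocentre.

Throughout this class one molecule becomes two; a single level serves throughout, B3LYP-D3(BJ)/def2-SVP in the gas phase, for geometries and harmonic frequencies too; each reaction energy is the difference between the separate, relaxed molecules of the two sides: what the product side has, less what the reactant side has. The electronic reaction energy of this step, 25.6 kcal/mol, becomes 21.8 kcal/mol with zero-point energy: the correction amounts to -3.8 kcal/mol. Every vibration keeps some energy even at absolute zero, its zero-point energy; where one molecule splits, some of its vibrations turn into translation and rotation of the two parts, which takes from the product side's zero-point energy. Leaving the class aside and counting all 8,144 computed steps in which one molecule becomes two, none larger than 24 non-hydrogen atoms, the correction has a median of -3.8 kcal/mol, and four in five lie between -5.0 kcal/mol and -2.4 kcal/mol; a step of an unknown class can go by this: take 3.8 kcal/mol off its electronic reaction energy, give or take 1.4 kcal/mol. In this class by itself 54 steps are counted: a median correction of -4.9 kcal/mol, with four in five from -5.3 kcal/mol to -4.5 kcal/mol; this step lies over that range. For a further step of the class: take 4.9 kcal/mol off its electronic reaction energy to obtain the one with zero-point energy; margin 0.4 kcal/mol, as far as that range reaches from the median; a margin here is on the correction alone, not on the reaction energy's own accuracy. For this step the coarser estimate, 21.8 kcal/mol, meets the computed value to the tenth. With the class's median instead, 25.6 kcal/mol less 4.9 kcal/mol makes 20.7 kcal/mol, 1.1 kcal/mol away from the computed 21.8 kcal/mol, outside the class's margin of 0.4 kcal/mol; on this step the rule by the count of molecules is the closer of the two.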